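When one saddle point has a barrier in each of two kinds of energy, how far apart do the two lie for a step like this one, and what margin do I keep on a further step?

Let us read the drawing first and see what sits on and next to the reacting atoms: `O=[C:7]=[C:9](F)F.COC(C[C:6]#[CH:8])OC>>COC(C[C:6]1=[CH:8][C:9](F)(F)[C:7]1=O)OC`. The step drawn here, read from left to right, is a [2+2] cycloaddition of a ketene with an alkyne to a cyclobutenone.

On the left stands the ketene. Its carbon C7 carries the oxygen through a double bond and is doubly bonded to C9, and C9 carries two fluorines. Beside it stands a terminal alkyne. Its end carbon C8 bears one hydrogen. Its inner carbon C6 bears a methylene group, and that methylene is attached to a carbon with two methoxy groups and one hydrogen. Two bonds form, C9-C8 and C7-C6. C9-C7 drops to a single bond, and C6-C8, triple in the alkyne, is drawn double in the product. The product carries a new four-membered ring of C6, C8, C9 and C7: C7 is now a ring ketone carbon, C9 a ring carbon with its two fluorines, C8 an alkene carbon with its hydrogen, and C6 an alkene carbon with the side chain.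

The two barriers are taken from the separated molecules; one level serves throughout, B3LYP-D3(BJ)/def2-SVP, for geometries and harmonic frequencies too; free energies are for ideal gases at 1 atm each, 298.15 K; in this class two molecules meet at the saddle point. The Gibbs free energy of activation is the electronic barrier plus the changes in zero-point energy and thermal enthalpy, plus the entropy term, which is minus the temperature times the change in entropy. The correction of +12.5 kcal/mol carries this step's electronic barrier, 2.4 kcal/mol, to the barrier in free energy, 14.9 kcal/mol. The entropy term alone comes to +12.4 kcal/mol: at the saddle point two molecules move as one unit, and free motion has turned into vibration. Counted over 102 of the class's steps, the correction has a median of +12.4 kcal/mol; the middle four fifths reach from +10.4 kcal/mol to +14.0 kcal/mol; the step told here lies inside that range. Add 12.4 kcal/mol to a further step's electronic barrier to estimate its barrier in free energy; of the class's counted steps at least four in five lay within the margin, 2.0 kcal/mol. For this step the sum is 14.8 kcal/mol, the computed barrier 14.9 kcal/mol: a gap of 0.1 kcal/mol, inside the margin.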